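I have a cyclopentadiene with a cyano group on it and an alkyne with a cyano group at each end: what happens between them, and how high is the barrier?

Let us read the groups at the reacting atoms off the drawing, beginning with the whole reaction: `N#C[C:2]1=[CH:8][CH:6]=[CH:3]C1.N#C[C:9]#[C:5]C#N>>N#C[C@@:2]12C[C@@H:3]([CH:6]=[CH:8]1)[C:5](C#N)=[C:9]2C#N`. As drawn, from left to right, this step is a Diels-Alder reaction with an alkyne as the dienophile.

The diene is `N#C[C:2]1=[CH:8][CH:6]=[CH:3]C1`, a five-membered ring with one double bond between C2 and C8 and another between C6 and C3. Its two ends are C2 and C3. C2 carries the cyano group and no hydrogen, while C3 carries one hydrogen. The fifth ring atom, an unlabelled methylene carbon, is joined to both C2 and C3. The inner atoms, C8 and C6, bear one hydrogen each and are joined by a single bond.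

The dienophile is `N#C[C:9]#[C:5]C#N`. Its carbons C9 and C5 are joined by a triple bond, each carries a cyano group, and neither bears a hydrogen.

Two bonds form: C2-C9 joins the cyano-bearing end of the diene to one alkyne carbon, and C3-C5 joins the hydrogen-bearing end to the other. In the same step, C2-C8 drops to a single bond, C6-C3 drops to a single bond, and C8-C6 rises to a double bond. C9-C5 drops from a triple to a double bond. At the saddle point, the reacting atoms C2, C9, C5, C3, C6 and C8 form a ring of six atoms.

The product is `N#C[C@@:2]12C[C@@H:3]([CH:6]=[CH:8]1)[C:5](C#N)=[C:9]2C#N`, a bicyclic molecule in which the methylene carbon bridges C2 and C3. C2 now has four carbon neighbours, one of them its cyano carbon, and C3 keeps its hydrogen.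

Electronic energies in the gas phase, barriers from the separated molecules; both levels on geometries from B3LYP-D3(BJ)/def2-SVP. The barrier of this step: 16.7 kcal/mol at M06-2X/def2-TZVP; 16.1 kcal/mol at ωB97M-V/def2-TZVP; the move, -0.6 kcal/mol. That move has a median of +0.1 kcal/mol in its class (78 steps computed alike) and runs from -0.5 kcal/mol to +0.7 kcal/mol in eight of ten: this step lies under the lower end of that span. A small median move, +0.1 kcal/mol: on a next step of this class computed alike allow for 0.6 kcal/mol around the barrier at M06-2X/def2-TZVP with the median added: so near the sum came to the barrier at ωB97M-V/def2-TZVP in eight of ten or more of these steps. For this step the sum is 16.8 kcal/mol and the barrier at ωB97M-V/def2-TZVP 16.1 kcal/mol: 0.7 kcal/mol apart, outside the allowance.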